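`COC(=O)C[C:4]1=[CH:1][C@@H:5]2O[C@H:7]1[CH:8]=[CH:9]2`

Notes to self, read the drawing slowly. C4 carries a methylene that leads on to the methyl ester, and C1, its partner in the ring double bond, carries only a hydrogen. C5 and C7 are the two bridgehead carbons, each with one hydrogen, and an oxygen links them. C5 is bonded to C1 and C9, while C7 is bonded to C4 and C8. C8 and C9 are joined by the second double bond of the bicycle.

The step as drawn: `COC(=O)C[C:4]1=[CH:1][C@@H:5]2O[C@H:7]1[CH:8]=[CH:9]2>>COC(=O)C[C:4]#[CH:1].o1[cH:5][cH:9][cH:8][cH:7]1`

Going across, C5-C1 breaks and C7-C4 breaks. C4-C1 rises to a triple bond, so the ester side chain leaves as a terminal alkyne. C5-C9 rises to a double bond, C8-C7 rises to a double bond, and C9-C8 drops to a single bond. The oxygen, C5, C9, C8 and C7 make up the five-membered ring of furan.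

The step drawn here, read from left to right, is a retro-Diels-Alder loss of an alkyne from a 7-oxanorbornadiene to a furan.

The saddle point and the minima on both sides were optimised at B3LYP-D3(BJ)/def2-SVP, and every other level here is a single point on those geometries. Open questions: how high is the barrier at each level, how far apart in energy are the two sides, and what shift does each level bring?

Energies are given in electronic energy at B3LYP-D3(BJ)/def2-SVP in the gas phase, unless something else is named, and a barrier is counted from the reactant at its lowest located minimum. For this step the calculation finds a barrier in electronic energy above the reactant at its lowest located minimum at B3LYP-D3(BJ)/def2-SVP in the gas phase that comes to 36.3 kcal/mol. The two separate sides come to a reaction energy of 14.5 kcal/mol in electronic energy between the separate, relaxed molecules of the two sides at B3LYP-D3(BJ)/def2-SVP in the gas phase.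

Next comes the single point that leaves out the dispersion term, with a barrier in electronic energy above the reactant at its lowest located minimum at B3LYP/def2-SVP//B3LYP-D3(BJ)/def2-SVP in the gas phase that comes to 36.6 kcal/mol. What does the dispersion term do to that number? At B3LYP-D3(BJ)/def2-SVP, in electronic energy, the D3(BJ) dispersion term moves the barrier, counted from the reactant at its lowest located minimum, by 0.3 kcal/mol, which counts as about the same. Across the whole step there is then a reaction energy of 7.1 kcal/mol in electronic energy between the separate, relaxed molecules of the two sides at B3LYP/def2-SVP//B3LYP-D3(BJ)/def2-SVP in the gas phase.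

One more single point remains: the saddle point now stands at a barrier in electronic energy above the reactant at its lowest located minimum at ωB97X-D/def2-SVP//B3LYP-D3(BJ)/def2-SVP in the gas phase that comes to 43.5 kcal/mol. As for the shift against the geometry's own level, in electronic energy in the gas phase, the change from B3LYP-D3(BJ)/def2-SVP to ωB97X-D/def2-SVP//B3LYP-D3(BJ)/def2-SVP raises the barrier, counted from the reactant at its lowest located minimum, by 7.2 kcal/mol. The two separate sides then come to a reaction energy of 18.9 kcal/mol in electronic energy between the separate, relaxed molecules of the two sides at ωB97X-D/def2-SVP//B3LYP-D3(BJ)/def2-SVP in the gas phase.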